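The forecaster could see the structures and the bonds that change, and it could see no number from the calculation. The step is `n1c(N2CCC(CC2)C[N:9](CCC[CH2:7][Br:6])C[C@]2(C)Oc3ccccc3OC2)nccc1>>C(C1CCN(c2ncccn2)CC1)[N+:9]1(CCC[CH2:7]1)C[C@]1(C)Oc2ccccc2OC1.[Br-:6]`. This is a cyclisation in which an amine displaces bromide from its own chain. In the reactant, N9 is a tertiary amine nitrogen carrying a four-carbon chain, and the end carbon of that chain, C7, bears Br6. N9-C7 forms and C7-Br6 breaks. The product has a five-membered ring around a positively charged nitrogen, and bromide stands apart as an anion.

The forecaster reasoned that a primary C7 and a good bromide leaving group would make the step intrinsically easy. It thought the main penalty would be charge separation, with a neutral molecule turning into a cation and an anion and nothing around to support the bromide. The forecaster reasoned that a nucleophilic nitrogen and a polarisable molecule would offset part of this. The tether was expected to bend the arrangement at C7 away from a straight line and to add some cost. The forecaster concluded with one figure for the barrier. It reasoned that charge would have to separate substantially at the transition state, so C7-Br6 should be stretched well beyond a normal length. The forecaster expected N9-C7 to be fairly well formed there, and the ring constraint should keep it somewhat longer than a finished bond.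

The scale is gas-phase free energy (low modes treated after Grimme, at 298 K and 1 atm), from the starting minimum, save where noted. The source of energies and coordinates is OrbMol v2 (a neural network potential). The calculation assigns the ring closure a barrier of 27.8 kcal/mol. The blind forecast of 23.0 kcal/mol for the barrier was 4.8 kcal/mol too low. Next comes a reaction energy of 4.9 kcal/mol, between the two end minima, with the products together as an ion pair. The barrier comes from one starting conformer.

Now the geometry of the saddle point. The bond orders are Wiberg values, by GFN2-xTB. The two changing bonds appear there as C7-Br6 with a bond order of 0.51 at the saddle point, beside N9-C7 with a bond order of 0.36. The bond to bromine has C7-Br6 at 1.95 Å at the path's start. The optimised saddle point shows C7-Br6 of length 2.58 Å at the saddle. The guess of 2.60 Å for C7-Br6 was 0.02 Å too long. In the product, the ring bond has N9-C7 of length 1.52 Å at the end of the path. The saddle point has N9-C7 measuring 2.01 Å at the transition state. The forecast of 2.06 Å for N9-C7 came out 0.05 Å too long. The potential aims to copy ωB97M-V/def2-TZVPD. The uphill reaction energy belongs to the gas phase. A polar solvent stabilises the ammonium and bromide ions, and there such a ring closure runs downhill.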